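I read the drawing before anything else: `C1CO[B:5]([CH3:8])O1.C1CC1[C:6](=[O:1])[OH:9]>>[CH4:8].C1CO[B:5]([O:1][C:6](C2CC2)=[O:9])O1`. B5 carries the methyl carbon C8 and two oxygens of its ring. C6 carries a cyclopropyl group and two oxygens. O1 is double-bonded to C6, and O9 holds H9.

I commit to the bond changes now. Two bonds form: B5-O1 and C8-H9. Two break: B5-C8 and H9-O9. In the drawn product, C6-O1 drops to a single bond and O9-C6 rises to a double bond. The step drawn here, read from left to right, is a protonolysis of a carbon-boron bond by a carboxylic acid through a six-membered ring.

Before any number, I set down what a forecaster argued from the structures alone. The forecaster reasoned that C8 would carry a partial negative charge with no substituent to stabilize it. The forecaster thought the two ring oxygens would blunt the Lewis acidity of B5. It expected O1 to bind B5 only weakly. Hydrogen transfer to carbon was thought to be costly in such a ring. The forecaster concluded that all three would weigh on the barrier. For the energy of the step, the forecaster reasoned that B5-C8 and H9-O9 would be traded for B5-O1 and C8-H9. It thought B5-O1 would be the strongest of the four. The forecaster expected extra oxygen conjugation at boron in the product. The step should therefore run clearly downhill.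

Now I need the height of the climb. Energies are given in electronic energy at ωB97M-V/def2-TZVP//B3LYP-D3(BJ)/def2-SVP in the gas phase and a barrier is counted from the separated molecules, unless something else is named. The calculation gives a 25.2 kcal/mol barrier at ωB97M-V/def2-TZVP//B3LYP-D3(BJ)/def2-SVP in the gas phase, in electronic energy, above the separated molecules. The blind forecast of 34.0 kcal/mol for the barrier in electronic energy above the separated molecules at ωB97M-V/def2-TZVP//B3LYP-D3(BJ)/def2-SVP in the gas phase proved 8.8 kcal/mol too high.

I keep the same saddle point in view and change the level. Keeping the structures of the saddle point and of the minima on both sides as B3LYP-D3(BJ)/def2-SVP gave them, the barrier in electronic energy above the separated molecules in the gas phase is 21.0 kcal/mol at B3LYP-D3(BJ)/def2-SVP, 29.0 kcal/mol at ωB97X-D/6-311+G(d,p), 22.5 kcal/mol at ωB97X-D/def2-SVP, 28.0 kcal/mol at ωB97X-D/def2-TZVP and 25.2 kcal/mol at ωB97M-V/def2-TZVP. I take the shifts one at a time, each against the geometry's own level. In electronic energy in the gas phase, the change from B3LYP-D3(BJ)/def2-SVP to ωB97X-D/def2-SVP//B3LYP-D3(BJ)/def2-SVP raises the barrier, counted from the separated molecules, by 1.5 kcal/mol. Next, in electronic energy in the gas phase, the change from B3LYP-D3(BJ)/def2-SVP to ωB97X-D/def2-TZVP//B3LYP-D3(BJ)/def2-SVP raises the barrier, counted from the separated molecules, by 7.0 kcal/mol. Then, in electronic energy in the gas phase, the change from B3LYP-D3(BJ)/def2-SVP to ωB97X-D/6-311+G(d,p)//B3LYP-D3(BJ)/def2-SVP raises the barrier, counted from the separated molecules, by 8.0 kcal/mol.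

Now I turn to where the step leads. The step shows a reaction energy of -10.5 kcal/mol at B3LYP-D3(BJ)/def2-SVP in the gas phase, in electronic energy, between the minima at the two ends of the path. It also shows a reaction energy of -10.5 kcal/mol at ωB97M-V/def2-TZVP//B3LYP-D3(BJ)/def2-SVP in the gas phase, in electronic energy, between the minima at the two ends of the path. The separate molecules give a reaction energy of -18.5 kcal/mol at ωB97M-V/def2-TZVP//B3LYP-D3(BJ)/def2-SVP in the gas phase, in electronic energy, between the separate, relaxed molecules of the two sides. The blind forecast of -22.0 kcal/mol for the reaction energy in electronic energy between the separate, relaxed molecules of the two sides at ωB97M-V/def2-TZVP//B3LYP-D3(BJ)/def2-SVP in the gas phase proved 3.5 kcal/mol too low.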